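A cyano group and a cyclopropyl ring sit on the reacting atoms of this reaction: `N#C[C:4]([CH:1]=[CH2:3])=[CH2:2].C1CC1[CH:7]=[O:5]>>N#C[C:4]1=[CH:1][CH2:3][C@H:7](C2CC2)[O:5][CH2:2]1`. The step drawn here, read from left to right, is a hetero-Diels-Alder reaction of a diene with a heterodienophile.

What is the diene? It is `[CH2:3]=[CH:1][C:4](=[CH2:2])C#N`, an open chain of four carbons, running C2, C4, C1, C3. C2 and C3 are its two methylene ends. C2 is double-bonded to C4, C3 is double-bonded to C1, and a single bond joins C1 and C4 as drawn. C4 carries the cyano group, and C1 carries one hydrogen.

What is the heterodienophile? It is `[O:5]=[CH:7]C1CC1`, an aldehyde. Its carbon, C7, is double-bonded to the oxygen O5 and carries one hydrogen and the cyclopropyl ring. None of the bonds of that three-membered ring changes in the step as drawn.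

Which new bonds join the two molecules? Two bonds form. C3-C7 joins one methylene end of the diene to the aldehyde carbon. C2-O5 joins the other methylene end, the one attached to the cyano-bearing C4, to the oxygen.

What happens to the double bonds? C3-C1 drops to a single bond, C4-C2 drops to a single bond, and C7-O5 drops to a single bond. C1-C4 rises to a double bond.

What shape does the step pass through? At the saddle point of the calculation, the reacting atoms form a ring of six atoms, and the shape is endo.

What is new in the product, `N#C[C:4]1=[CH:1][CH2:3][C@H:7](C2CC2)[O:5][CH2:2]1`? It has a six-membered ring of five carbons and one oxygen. The cyano group now stands on a ring double bond, and C7 is a stereocentre bearing the cyclopropyl ring.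

The geometries come from B3LYP-D3(BJ)/def2-SVP; the barriers, electronic energies in the gas phase, count from the separated molecules. Between B3LYP-D3(BJ)/def2-SVP and ωB97M-V/def2-TZVP this step's barrier moves by +5.0 kcal/mol: from 21.9 kcal/mol to 26.9 kcal/mol. Among the 638 steps of its class computed alike the median move is +5.2 kcal/mol; between +1.3 kcal/mol and +9.4 kcal/mol lie eight of ten: this step lies inside that span. For a next step of this class computed alike: add the class's median to the barrier at B3LYP-D3(BJ)/def2-SVP and allow for 4.2 kcal/mol: so near the sum came to the barrier at ωB97M-V/def2-TZVP in eight of ten or more of these steps. This step's own sum, 27.1 kcal/mol, misses its barrier at ωB97M-V/def2-TZVP by 0.2 kcal/mol: within the allowance.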